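`C[C@@:5]1(CC#N)[CH2:3][O:2][C:7]1=O`

The bonds to settle are C5-C3 and O2-C7, in the reaction as drawn: `C[C@@:5]1(CC#N)[CH2:3][O:2][C:7]1=O>>C[C:5](CC#N)=[C:7]=O.[CH2:3]=[O:2]`. The step drawn here, read from left to right, is a [2+2] cycloreversion of a beta-lactone to a ketene and a carbonyl compound. The reactant `C[C@@:5]1(CC#N)[CH2:3][O:2][C:7]1=O` is a four-membered ring holding one oxygen atom, with a carbonyl oxygen outside the ring. Going round it, C5 is bonded to C3, C3 to O2, O2 to C7, and C7 back to C5. C5 carries a methyl group and a cyanomethyl group and is a stereocentre as drawn. C3 carries two hydrogens. C5-C3 and O2-C7 break. C5-C7 rises to a double bond, which gives the ketene `C[C:5](=[C:7]=O)CC#N`, where C7 is bonded to C5 and to its carbonyl oxygen and nothing else. The drawing of the ketene has no stereocentre at C5. C3-O2 rises to a double bond, which gives the second product, formaldehyde, `C=O`. Each reaction energy is taken between the separate, relaxed molecules of the two sides; the geometries come from B3LYP-D3(BJ)/def2-SVP and stay the same at both levels; all energies are electronic energies in the gas phase. The reaction energy of this step is 39.4 kcal/mol at B3LYP-D3(BJ)/def2-SVP, 34.1 kcal/mol at B3LYP-D3(BJ)/def2-TZVP: a shift of -5.3 kcal/mol. In this class, with 167 steps counted, the shift has its median at -5.9 kcal/mol; -7.3 kcal/mol to -5.4 kcal/mol holds eight of ten; among those counted, this step lies over that span. For a further step of this class, its reaction energy at B3LYP-D3(BJ)/def2-SVP less 5.9 kcal/mol stands for the one at B3LYP-D3(BJ)/def2-TZVP, give or take 1.4 kcal/mol, as far as that span reaches from the median; such a margin covers the move from one level to the other and says nothing of the error left at the second. This step by the rule: 39.4 kcal/mol less 5.9 kcal/mol comes to 33.5 kcal/mol, against 34.1 kcal/mol at B3LYP-D3(BJ)/def2-TZVP, a gap of 0.6 kcal/mol, inside the margin; since the margin is the span's longer side, a step beyond the end nearer the median can still lie inside it.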